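On seeing the two structures side by side, the forecaster thought of a small nitrogen ring that should open while an aminomethyl group shifts. Let us draw what it was given. The reactant is `C=[C:5]1C[N:2]1[CH:3](N)[CH2:9]N`, the product `C=[C:5](C/[N:2]=[CH:3]/N)[CH2:9]N`. In the reactant N2 sits in a three-membered ring with C5, and C5 carries an exocyclic methylene group. N2 also carries C3, and on C3 stand an amino group and C9, the carbon of the aminomethyl group. Between reactant and product C9-C3 breaks, C5-N2 breaks, C9-C5 forms, and C3-N2 rises to a double bond. The reacting atoms C9, C3, N2 and C5 make a ring of four atoms at the transition state.

Now the reasoning behind the guesses. The forecaster reasoned that opening the small ring and gaining an amidine unit should release a great deal of energy. It expected a price all the same, since the bonding of C9 to C3 would have to be given up before the new carbon-carbon bond and the nitrogen-carbon double bond could repay it. The forecaster argued that the amino group on C3 should support the developing imine character there. It thought that the amino group on C9 would help the shifting carbon carry partial charge, and that this should make the shift cheaper than that of a bare alkyl group. The forecaster assumed that the opening of the ring would help as well. For the geometry, it expected the breaking bond to be stretched with the fragments still in contact, and it expected the forming bond to be the longer of the two, since it thought bond making should come a little after bond breaking in a migration of this kind. The forecaster judged that the energy release should pull the transition state toward the reactant side while the required cleavage should push it the other way, and it guessed a central one.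

We turn to the calculation, and we take the geometry of the four-membered arrangement before anything else. The saddle point shows C9-C3 at 2.37 Å and C5-N2 at 1.51 Å and C9-C5 at 2.11 Å at the transition state. To read the bonding we need a convention: by bond order is meant the Wiberg bond order in the IAO basis, by charge the IAO charge, at B3LYP-D3(BJ)/def2-SVP on the data set's geometries. With that in hand, the calculation gives a bond order of 0.31 for C9-C3 at the transition state and a bond order of 0.40 for C9-C5. The ring bond is a separate matter: the bond order of C9-C3 at the transition state, 0.31, is smaller than that of C5-N2, 0.82. The fourth edge of the ring shows a bond order of 1.15 for C3-N2 at the transition state. On how far each has come: C9-C3 has made 69% of its change in bond order, C9-C5 has made 40% of its change in bond order, and C5-N2 has made 15% of its change in bond order. As one figure for the saddle point, on average the three forming and breaking bonds stand at 41% of their change in bond order.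

Next we ask how high this arrangement stands, and a word on conventions belongs here: energies are given in electronic energy at B3LYP-D3/TZVP in the gas phase, unless something else is named, and a barrier is counted from the reactant as the data set optimised it on its own. The saddle point and the energies, at B3LYP-D3/TZVP, come from the RGD1 data set, which assigned the saddle point to this reaction with a trained classifier and reports no path followed from it at a DFT level; ours, on the data set's geometries, are the bond orders and charges, at B3LYP-D3(BJ)/def2-SVP. The data set lists this step in the opposite direction: the side told here as the reactant is the one that it lists as the product, and the barrier told here is counted from the data set's own energies of the saddle point and of that side. For the step as we have drawn it on the board, the calculation gives a 76.6 kcal/mol barrier in electronic energy at B3LYP-D3/TZVP in the gas phase (above the reactant as the data set optimised it on its own). Between the two sides it gives a reaction energy of -34.7 kcal/mol in electronic energy at B3LYP-D3/TZVP in the gas phase (between the molecules of the two sides, each as the data set optimised it on its own). For the way back we have a reverse barrier in electronic energy at B3LYP-D3/TZVP in the gas phase (above the product as the data set optimised it on its own) that comes to 111.3 kcal/mol.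

That leaves the verdicts, item by item. On the height: the blind forecast of 37.0 kcal/mol for the barrier in electronic energy at B3LYP-D3/TZVP in the gas phase (above the reactant as the data set optimised it on its own) came out 39.6 kcal/mol too low. On the breaking carbon-carbon bond: the blind forecast of 2.15 Å for C9-C3 at the transition state came out 0.22 Å too short. On the forming carbon-carbon bond: the forecast of 2.30 Å for C9-C5 came out 0.19 Å too long. On the position of the saddle point: the blind forecast that the transition state would be central holds: the saddle point is central.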